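Here is the step, and you want the bonds that have to be made and broken: `c1coc([CH2:3][OH:5])n1.C1CC1[N:8]=[CH2:4]>>c1coc([CH:3]=[O:5])n1.C1CC1[NH:8][CH3:4]`. The step drawn here, read from left to right, is an uncatalysed transfer of two hydrogens from an alcohol to an imine. Two bonds have to be made, H3-C4 and H5-N8, and two have to be broken, H3-C3 and O5-H5. What carries these atoms on the left? You have `[OH:5][CH2:3]c1ncco1`, a five-membered ring with one oxygen and one nitrogen. The ring carbon between those two atoms bears C3, and C3 bears O5, H3 and a second hydrogen, with H5 sitting on O5. The partner is `[CH2:4]=[N:8]C1CC1`, in which N8 carries a three-membered carbon ring and is doubly bonded to C4, a methylene end. And on the right? There `[O:5]=[CH:3]c1ncco1` is the aldehyde, with one hydrogen on C3, and `[CH3:4][NH:8]C1CC1` is the amine. Where do the two hydrogens end up? H3 passes from C3 to C4, which becomes a methyl carbon. H5 passes from O5 to N8, which then carries the former H5, C4 and the three-membered ring. What becomes of the two atom pairs left behind? C3-O5 rises to a double bond, and C4-N8 drops to a single bond. The comparison is of electronic energies in the gas phase; a reaction energy is the difference between the separate, relaxed molecules of the two sides; only the level of the energy changes: the geometries are those of B3LYP-D3(BJ)/def2-SVP. For this step the calculation gives a reaction energy of -6.9 kcal/mol at B3LYP-D3(BJ)/def2-SVP and of -4.0 kcal/mol at ωB97M-V/def2-TZVP; that is a shift of +2.9 kcal/mol. Within the class, over 168 counted steps, the shift has its median at +1.7 kcal/mol; +0.2 kcal/mol to +2.8 kcal/mol holds eight of ten; among those counted, this step lies over that span. Given a further step of the class, add 1.7 kcal/mol to the value at B3LYP-D3(BJ)/def2-SVP, and the result estimates its reaction energy at ωB97M-V/def2-TZVP, with a margin of 1.5 kcal/mol, that span's farthest reach from its median; such a margin covers the move from one level to the other and says nothing of the error left at the second. On this step: -6.9 kcal/mol plus 1.7 kcal/mol gives -5.2 kcal/mol, where ωB97M-V/def2-TZVP gives -4.0 kcal/mol, a gap of 1.2 kcal/mol, inside the margin; a step beyond the span's end nearer the median can still lie inside the margin, which is the span's longer side.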